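`COC(=O)[C:3](C(C)=O)=[N+:5]=[N-:4].C/[CH:6]=[CH:2]\OC(F)(F)F`

The diazo compound carries two carbonyl groups on one carbon: C3 bears a methyl ester group and an acetyl group. C3 is joined to N5, the middle atom of the diazo unit, and N4 stands at its terminus. The formal charges sit on the two nitrogens, plus on N5 and minus on N4. The alkene has a methyl group on C6 and a trifluoromethoxy group on C2, and these two groups are drawn cis across the double bond.

The reaction as drawn is `COC(=O)[C:3](C(C)=O)=[N+:5]=[N-:4].C/[CH:6]=[CH:2]\OC(F)(F)F>>COC(=O)[C@:3]1(C(C)=O)[N:5]=[N:4][C@@H:6](C)[C@H:2]1OC(F)(F)F`.

The step drawn here, read from left to right, is a 1,3-dipolar cycloaddition of a diazo compound to an alkene.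

Setting the two sides against each other, two bonds form: C3-C2 and N4-C6. C3-N5 drops to a single bond, and C2-C6 drops to a single bond as well. Each end of the diazo unit finds one alkene carbon in the drawn product: C3 is joined to C2, the carbon with the oxygen substituent, and N4 is joined to C6, the carbon with the methyl group. N5 gains no new partner and stays joined to C3 and N4.

The product is a ring of five atoms that holds a nitrogen-nitrogen double bond. In that ring C3 holds both carbonyl groups, C6 holds the methyl group and C2 holds the trifluoromethoxy group.

Here the level is B3LYP-D3(BJ)/def2-SVP in the gas phase, energies are told in electronic energy and a barrier is measured from the complex of the two partners, save where something else is named. Bond orders are Wiberg bond orders in the IAO basis and charges are IAO charges.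

The atoms to watch along the path are the two pairs that end up bonded. Take C3 and C2, and N4 and C6, in the calculation: the point at 26% of the stretch of the path in which the bonds change has an electronic energy at B3LYP-D3(BJ)/def2-SVP in the gas phase of 25.0 kcal/mol above the complex of the two partners, with 2.41 Å for C3-C2 (bond order 0.16), 2.24 Å for N4-C6 (0.19).

Where does the transition state lie? The transition state comes at 47% of the stretch of the path in which the bonds change.

How is that position graded, as early, central or late? Early or late is judged here by the bond orders: on average the two forming bonds have come 42% of their way at the transition state (early under 40%, late over 60%), which makes it central; the place on the way, in per cent of the stretch, is a second measure.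

How high is this transition state? The calculation gives a 29.4 kcal/mol barrier above the complex of the two partners, in electronic energy at B3LYP-D3(BJ)/def2-SVP in the gas phase. Beside it stands a 32.1 kcal/mol barrier above the complex of the two partners, in electronic energy at ωB97M-V/def2-TZVP//B3LYP-D3(BJ)/def2-SVP in the gas phase.

The path has a single stage.

Return to C3-C2 and N4-C6: the point at 98% of the stretch of the path in which the bonds change has an electronic energy at B3LYP-D3(BJ)/def2-SVP in the gas phase of 1.8 kcal/mol above the complex of the two partners, with 1.67 Å for C3-C2 (bond order 0.89), 1.55 Å for N4-C6 (0.94).

At 98% of that stretch the path is not yet at its end: the energy there lies 8.1 kcal/mol above the minimum at the product end of the path. The step has a -6.3 kcal/mol reaction energy between the minima at the two ends of the path, in electronic energy at B3LYP-D3(BJ)/def2-SVP in the gas phase. B3LYP-D3(BJ)/def2-SVP puts this step's reaction energy too high: on the same geometries ωB97M-V/def2-TZVP gives -14.0 kcal/mol.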